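`C[C:8]#[CH:7].C1CCC([S:9][OH:2])C1>>C[C:8](=[CH2:7])[S@:9](C1CCCC1)=[O:2]`

`C[C:8]#[CH:7].CCC[S:9][OH:2]>>CCC[S@:9]([C:8](C)=[CH2:7])=[O:2]`

The pair shown is made of two reactions of a single class: from left to right as drawn, a syn addition of a sulfenic acid to an alkyne over five centres, giving the vinyl sulfoxide each time.

The single change between the two structures is the group on S9, an atom whose bonds change: a cyclopentyl ring in the cyclopentyl member, a propyl chain in the propyl member. That group sits directly on S9 on both sides of each reaction. On the left-hand side of both members stand two separate molecules. One is the alkyne, whose end carbon C7 carries a hydrogen of its own and whose inner carbon C8 carries a methyl group. The other is the sulfenic acid, in which S9 is bonded to O2 and O2 is bonded to H2. On the right-hand side stands one molecule, the vinyl sulfoxide, in which S9 carries O2, C8 and the changed group, and C7 is a methylene end on C8. The right-hand side has two bonds that the left-hand side lacks. C7-H2 forms, placing H2 on the end carbon. C8-S9 forms, joining the sulfur to the inner carbon. The O2-H2 bond breaks. C7-C8 is a triple bond on the left and a double bond on the right, and the sulfur-oxygen bond is drawn single on the left and double on the right.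

Reactants and products keep the structures optimised at B3LYP-D3(BJ)/def2-SVP, where their harmonic frequencies are computed as well; neither the level nor the medium changes: each number is a reaction energy at B3LYP-D3(BJ)/def2-SVP in the gas phase; two reaction energies within 1.0 kcal/mol of each other are too close to call; otherwise the more negative one is named as the lower; for both members the reaction energy is taken between the separate, relaxed molecules of the two sides, right-hand side less left-hand side; each free energy is that of ideal gases at 1 atm and 298.15 K; two molecules end as one in both reactions: translation and rotation are given up for vibration, a loss of entropy that the free energy counts and the electronic energy does not.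

The reaction energies in electronic energy are -27.5 kcal/mol (the cyclopentyl member) and -25.4 kcal/mol (the propyl member), so that the cyclopentyl member lies 2.1 kcal/mol lower.

In free energy the cyclopentyl member shows a reaction energy of -13.9 kcal/mol, the propyl member one of -11.5 kcal/mol: the cyclopentyl member is lower in reaction energy by 2.4 kcal/mol.

On paper, the propyl member's reaction forwards and the cyclopentyl member's backwards add up to an exchange, whose energy is the propyl member's reaction energy less the cyclopentyl member's.

As the kind of energy changes, the cyclopentyl member's reaction energy shifts by +13.6 kcal/mol, the propyl member's by +13.9 kcal/mol; the difference was +2.1 kcal/mol and becomes +2.4 kcal/mol: a change of 0.3 kcal/mol.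

In this class, where 217 pairs of 172 reactions are counted, the median sizes are 14.9 kcal/mol for the shift of a reaction energy and 0.4 kcal/mol for the change of a difference; in eight pairs out of ten the change stays at 0.8 kcal/mol or less; 144 pairs can be ranked in electronic energy, and in free energy the ranking is unchanged in 135, reversed in none and lost, as too close, in 9; that count includes this pair.

If the pair is a new one of this class, no correction is applied: the difference in electronic energy is taken over in free energy, and eight times out of ten that misses by 0.8 kcal/mol or less; of the 144 ranked pairs the ranking survives in 135; single reaction energies are shifted at least twice as much, 14.9 kcal/mol against 0.4 kcal/mol in the median; the counts compare one setting with the other and give no verdict on the harmonic treatment.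

Held against that rule, this pair's difference changes by 0.3 kcal/mol, within the rule's 0.8 kcal/mol; in electronic energy as in free energy, the lower reaction energy belongs to the cyclopentyl member.

How often such an estimate holds was counted on some computed cases of the class; for further cases it may hold less often.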